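Here is the step as drawn: `N(=N\c1ccc2c(c1)CCC(=O)N2)/c1c([c:5]c(c(c1)C)OC[CH:9]=[CH2:1])N>>c12[c:5](c(c(/N=N/c3cc4c(cc3)NC(CC4)=O)cc1C)N)[C@H:9]([CH2:1])CO2`. C5 is the ring carbon with the open valence. Its two ring neighbours are the carbon bearing the amino group and the carbon bearing the oxygen of the allyl group. The azo group sits on the ring carbon next to the amino group, and the methyl group sits on the ring carbon next to the oxygen. C9 is the inner carbon of the alkene, joined to the methylene group that carries the oxygen, and C1 is the terminal methylene carbon of the alkene.

The drawing shows a closure of a five-membered ring by an aryl radical at an allyl group.

C9-C5 forms, and C1-C9 becomes single. In the product the open valence sits on C1, which is bonded to the new ring at C9.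

Two questions are open at the transition state. How far apart are C5 and C9 there? And how much has C1-C9 stretched? The new bond shows C9-C5 of length 2.33 Å at the saddle point and C9-C5 measuring 1.51 Å at the path's end. Three pictures of the alkene bond give C1-C9 measuring 1.32 Å at the path's reactant end, C1-C9 measuring 1.34 Å at the saddle point and C1-C9 measuring 1.49 Å at the path's end.

How large is the barrier, and where does the step come out? For the energies, barriers count from the path's first minimum, in gas-phase free energy (low modes treated after Grimme, at 298 K and 1 atm). A neural network potential named OrbMol v2 supplied both energies and geometries. The ring closure needs a barrier of 4.6 kcal/mol. The step comes with a -33.9 kcal/mol reaction energy, from the first minimum to the last. The barrier rests on one initial conformer. The potential aims to copy ωB97M-V in def2-TZVPD.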